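`Cl[c:5]1o[cH:3][cH:7][cH:9]1.C[N:2]=[O:6]`

Two bonds have to be made: C5-N2 forms, and C3-O6 forms. No bond is broken outright. The partners are `Cl[c:5]1[cH:9][cH:7][cH:3]o1`, a ring of five atoms that bears chlorine on C5, and `C[N:2]=[O:6]`, whose nitrogen N2 carries a methyl group and is doubly bonded to O6. With labels the step is `Cl[c:5]1o[cH:3][cH:7][cH:9]1.C[N:2]=[O:6]>>C[N:2]1[C@@:5]2(Cl)O[C@H:3]([CH:7]=[CH:9]2)[O:6]1`.

What happens to the bonds in between? In the drawn structures C5-C9 drops to a single bond, C7-C3 drops to a single bond, and C9-C7 rises to a double bond. N2-O6 drops to a single bond. The product `C[N:2]1[O:6][C@H:3]2[CH:7]=[CH:9][C@:5]1(Cl)O2` is bicyclic, with the ring oxygen of the starting heterocycle as a bridge between C5 and C3.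

What shape does the saddle point have? The reacting atoms C5, C9, C7, C3, O6 and N2 form a ring of six atoms there, and the approach is endo. This structure and the minima on both sides were optimised at B3LYP-D3(BJ)/def2-SVP in the gas phase; every other level is a single point on those geometries.

How high is the barrier, and how does the number differ from one level to another? A convention comes before any energy: barriers are counted from the separated molecules; unless something else is named they are given in electronic energy, in the gas phase, at B3LYP-D3(BJ)/def2-SVP.

At the geometry's own level, the calculation finds a barrier in electronic energy above the separated molecules at B3LYP-D3(BJ)/def2-SVP in the gas phase that comes to 12.4 kcal/mol. On the product side stands a -4.1 kcal/mol reaction energy in electronic energy between the separate, relaxed molecules of the two sides at B3LYP-D3(BJ)/def2-SVP in the gas phase.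

What does the next level, in the same basis set, give? The single points yield a barrier in electronic energy above the separated molecules at ωB97X-D/def2-SVP//B3LYP-D3(BJ)/def2-SVP in the gas phase that comes to 15.9 kcal/mol. As for the shift, set against B3LYP-D3(BJ)/def2-SVP, ωB97X-D/def2-SVP//B3LYP-D3(BJ)/def2-SVP raises the barrier, counted from the separated molecules, by 3.4 kcal/mol, both in electronic energy in the gas phase. The energy of the whole step comes out as a -6.8 kcal/mol reaction energy in electronic energy between the separate, relaxed molecules of the two sides at ωB97X-D/def2-SVP//B3LYP-D3(BJ)/def2-SVP in the gas phase.

And the remaining level, with its other basis set? Here the computed value is a barrier in electronic energy above the separated molecules at M06-2X/def2-TZVP//B3LYP-D3(BJ)/def2-SVP in the gas phase that comes to 19.1 kcal/mol. For the step as a whole there is a -6.6 kcal/mol reaction energy in electronic energy between the separate, relaxed molecules of the two sides at M06-2X/def2-TZVP//B3LYP-D3(BJ)/def2-SVP in the gas phase. As for the difference, set against B3LYP-D3(BJ)/def2-SVP, M06-2X/def2-TZVP//B3LYP-D3(BJ)/def2-SVP raises the barrier, counted from the separated molecules, by 6.7 kcal/mol, both in electronic energy in the gas phase.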